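In `COC(=O)C[C:5]#[N+:4][S-:9].c1cc([C:8]#[CH:7])ccn1>>COC(=O)C[c:5]1[n:4][s:9][cH:7][c:8]1-c1ccncc1` the bonds to be made are C5-C8 and S9-C7, and the bonds that give up their triple character are C5-N4 and C8-C7. The step drawn here, read from left to right, is a 1,3-dipolar cycloaddition of a nitrile sulfide to an alkyne.

One partner, `COC(=O)C[C:5]#[N+:4][S-:9]`, is the nitrile sulfide. Its reacting chain runs through C5, N4 and S9. C5 is triply bonded to N4, N4 carries a formal positive charge, and S9, at the end of the chain, carries a formal negative charge. Beyond the chain, C5 bears a methylene group, and that methylene is joined to the carbonyl carbon of a methyl ester.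

The other partner, `[CH:7]#[C:8]c1ccncc1`, is a pyridine ring with an ethynyl group on the ring carbon opposite the nitrogen. Of the two alkyne carbons, C8 is the one bonded to the pyridine ring, and C7 is the terminal one, bearing a single hydrogen.

The two ends of the nitrile sulfide each meet one alkyne carbon: C5 bonds to C8, the carbon with the pyridine ring, and S9 bonds to C7, the carbon with the hydrogen. Two bonds form, and no bond breaks outright. Every atom of both molecules stays in the one product.

The product, `COC(=O)C[c:5]1[n:4][s:9][cH:7][c:8]1-c1ccncc1`, holds a new five-membered ring. Its members are C5, N4, S9, C7 and C8, and the formal charges are gone. C5 now bears the methylene with its ester group, C8 bears the pyridine ring, and C7 keeps its hydrogen.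

Geometries from B3LYP-D3(BJ)/def2-SVP; on them electronic energies in the gas phase, barriers from the complex of the two partners. Counted from the separated molecules this step's barrier at B3LYP-D3(BJ)/def2-SVP is 1.4 kcal/mol: the two first bind to a complex 12.0 kcal/mol below them, and it is from that complex that the climb to the saddle point starts; so the barriers here count from it. One caution: in a basis of this size each partner borrows the other's basis functions once the two are close, which lowers the complex and the transition state by a few kcal/mol against the separated molecules (basis-set superposition). The barrier of this step: 13.4 kcal/mol at B3LYP-D3(BJ)/def2-SVP; 13.6 kcal/mol at B3LYP-D3(BJ)/def2-TZVP; the move, +0.2 kcal/mol. That move has a median of +0.5 kcal/mol in its class (363 steps computed alike) and runs from -0.4 kcal/mol to +1.0 kcal/mol in eight of ten: this step lies inside that span. A small median move, +0.5 kcal/mol: what counts on a next step of this class computed alike is the allowance, 0.9 kcal/mol around the barrier at B3LYP-D3(BJ)/def2-SVP with the median added: it held in eight of ten or more of these steps. For this step too the sum came within the allowance: 13.9 kcal/mol, 0.3 kcal/mol from its barrier at B3LYP-D3(BJ)/def2-TZVP; taken as it is, the barrier at B3LYP-D3(BJ)/def2-SVP misses that at B3LYP-D3(BJ)/def2-TZVP by 0.2 kcal/mol; this step is one of the 363 steps counted.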